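State how the step `C[C:5]1(C)[O:8][CH:7]=[C:3]1c1ccc(F)cc1>>C[C:5](C)=[C:3](c1ccc(F)cc1)[CH:7]=[O:8]` runs from the reactant end of its path to the product end, and how high its barrier is.

The answer starts at the reactant end, with `C[C:5]1(C)[O:8][CH:7]=[C:3]1c1ccc(F)cc1`. Its four-membered ring holds one oxygen and three carbons: O8, C5, C3 and C7. C5 carries two methyl groups and is bonded to O8 and to C3. C3 carries the para-fluorophenyl group and is joined to C7 by the ring's double bond. C7 carries one hydrogen and is bonded to O8. The other end of the step is `C[C:5](C)=[C:3]([CH:7]=[O:8])c1ccc(F)cc1`, which has the same atoms and no four-membered ring. Comparing the two drawings gives the changes. O8-C5 breaks, and with it the ring is lost. O8-C7 rises to a double bond, so C7 and O8 become an aldehyde group. C3-C5 rises to a double bond, and C7-C3 drops to a single bond. The two methyl groups stay on C5, and the para-fluorophenyl group stays on C3. The step drawn here, read from left to right, is a four-electron ring opening of a 2H-oxete.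

The drawings leave open how the energy runs between the two ends and where its highest point lies. O8-C5 is the bond to watch along the path. Energies are given in electronic energy at B3LYP-D3(BJ)/def2-SVP in the gas phase and a barrier is counted from the minimum at the reactant end of the path, unless something else is named. Bond orders are Wiberg bond orders in the IAO basis.

How long is O8-C5 on the way up, and how high does the energy stand there? In the calculation, 49% of the way along the stretch of the path in which the bonds change, the electronic energy at B3LYP-D3(BJ)/def2-SVP in the gas phase lies 23.9 kcal/mol above the minimum at the reactant end of the path; O8-C5 measures 2.00 Å (bond order 0.52). At which point of the stretch does O8-C5 reach the middle of its change? O8-C5 is half changed at 54% of the stretch of the path in which the bonds change. Where does the transition state lie? The transition state comes at 59% of that stretch. How high is the barrier? The path has a barrier of 24.6 kcal/mol at B3LYP-D3(BJ)/def2-SVP in the gas phase, in electronic energy, above the minimum at the reactant end of the path, and beside it stands a barrier of 28.4 kcal/mol at ωB97M-V/def2-TZVP//B3LYP-D3(BJ)/def2-SVP in the gas phase, in electronic energy, above the minimum at the reactant end of the path. How far has the bond change come at that saddle point? Judged by how far the bond change has come at the transition state, 58% (under 40% early, over 60% late), the transition state is central; the per cent of the stretch says where it lies on the way, which is another measure. The path runs in one stage.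

Beyond the transition state the bond to look at is again O8-C5. On the computed path, 75% of the way along the stretch of the path in which the bonds change, the electronic energy at B3LYP-D3(BJ)/def2-SVP in the gas phase lies 23.0 kcal/mol above the minimum at the reactant end of the path; O8-C5 measures 2.20 Å (bond order 0.25). The path goes on beyond the point at 75% of that stretch: the energy there is still 42.3 kcal/mol above the minimum at the product end of the path. The calculation gives a -19.3 kcal/mol reaction energy at B3LYP-D3(BJ)/def2-SVP in the gas phase, in electronic energy, between the minima at the two ends of the path.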